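In this case the forecaster had the structures of the reactants and the product, the bonds that change, the level, the medium and the question put to it. It had no energy, no distance and no charge from the calculation. The structures it read are these: `[CH2:4]=[NH+:6][CH2-:5].CCC/[CH:2]=[CH:3]\C>>CCC[C@@H:2]1[CH2:5][NH:6][CH2:4][C@@H:3]1C`.

The step drawn here, read from left to right, is a 1,3-dipolar cycloaddition of an azomethine ylide to an alkene.

Partner A is `[CH2:4]=[NH+:6][CH2-:5]`, which bears C4, C5 and N6, and partner B is `C/[CH:3]=[CH:2]\CCC`, which bears C2 and C3. In partner A, N6 stands between the two carbon ends of a chain of three atoms, with a formal positive charge on N6 and a formal negative charge on C5. In partner B a double bond joins C2 and C3, drawn cis. C2 bears a propyl group and C3 bears a methyl group. The drawing demands two new bonds: C4-C3 forms and C5-C2 forms. C3-C2 drops to a single bond, and C4-N6 drops to a single bond. In the product, the atoms C2, C3, C4, C5 and N6 make a ring of five atoms. The drawing cannot supply the height of the barrier, the distances at the transition state or the place of that state along the path.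

The forecaster reasoned that partner A should have a very high-lying filled orbital. It reasoned that partner B should offer no activating group and that partner A would donate into the alkene. The forecaster judged that so reactive a partner should need only a low barrier. It thought that the two alkyl groups should lift the empty orbital of the alkene slightly, and that this should add to the barrier above the complex of the two partners. The forecaster concluded that a reactive partner and a strongly exothermic step should give an early transition state. It expected long forming bonds at that point. The forecaster assumed that any difference between the forming bonds would come from the alkene side. It reasoned that the propyl group on C2 should keep C5-C2 slightly behind C4-C3.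

The saddle point under discussion is the endo transition state, in which the reacting atoms form a ring of five atoms. The optimised structure has a single imaginary frequency of 314i cm-1, and the path runs in one stage.

How high does this saddle point stand? Energies need a convention, and here what follows is electronic energy at ωB97M-V/def2-TZVP on geometries from B3LYP-D3(BJ)/def2-SVP in the gas phase, with each barrier counted from the complex of the two partners, wherever nothing else is named. One set of structures, the saddle point and the minima on both sides as optimised at B3LYP-D3(BJ)/def2-SVP, gives a barrier in electronic energy above the complex of the two partners in the gas phase of 4.1 kcal/mol at B3LYP-D3(BJ)/def2-SVP, 3.1 kcal/mol at M06-2X/6-31G(d), 5.8 kcal/mol at ωB97X-D/6-311+G(d,p), 5.4 kcal/mol at ωB97X-D/def2-SVP and 5.5 kcal/mol at ωB97M-V/def2-TZVP. The blind forecast of 12.0 kcal/mol for the barrier in electronic energy above the complex of the two partners at ωB97M-V/def2-TZVP//B3LYP-D3(BJ)/def2-SVP in the gas phase was 6.5 kcal/mol too high. For the step as a whole, the calculation gives a reaction energy of -69.4 kcal/mol in electronic energy between the minima at the two ends of the path at ωB97M-V/def2-TZVP//B3LYP-D3(BJ)/def2-SVP in the gas phase.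

Distances are the next matter, beginning with the bond to the methyl-bearing carbon, where the saddle point has C4-C3 measuring 2.47 Å at the transition state. The forecast of 2.22 Å for C4-C3 was 0.25 Å too short. The bond to the propyl-bearing carbon comes out with C5-C2 measuring 2.47 Å. The forecast of 2.27 Å for C5-C2 was 0.20 Å too short. The path ends with C4-C3 measuring 1.54 Å at the product end of the path and C5-C2 measuring 1.55 Å.

The frontier orbitals offer a further measure of the two molecules. Partner A has the HOMO of partner A at -4.3 eV at B3LYP-D3(BJ)/def2-SVP and the LUMO of partner A at 0.1 eV at B3LYP-D3(BJ)/def2-SVP. Partner B has the HOMO of partner B at -6.6 eV at B3LYP-D3(BJ)/def2-SVP and the LUMO of partner B at 0.6 eV at B3LYP-D3(BJ)/def2-SVP. Set against each other, the gap from the HOMO of partner A to the LUMO of partner B at B3LYP-D3(BJ)/def2-SVP, 5.0 eV, is smaller than the gap from the HOMO of partner B to the LUMO of partner A at B3LYP-D3(BJ)/def2-SVP, 6.7 eV.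

Two further quantities need defining: the charges are IAO charges and the bond orders are of Wiberg's kind, in the IAO basis, at B3LYP-D3(BJ)/def2-SVP. On partner A, the path has C4 with a charge of -0.37 e at the reactant end of the path and C4 with a charge of -0.29 e at the transition state. On partner B, it has C3 with a charge of -0.13 e at the reactant end of the path and C3 with a charge of -0.16 e at the transition state. For each molecule as a whole, partner A has given up 0.11 e of charge at the transition state, and partner B has taken up 0.11 e of charge at the transition state.

The bond orders describe the same saddle point. The two new links carry a C4-C3 bond order of 0.25 at the transition state and a C5-C2 bond order of 0.25. The old alkene link carries a C3-C2 bond order of 1.65. The two links to N6 carry a C4-N6 bond order of 1.34 and an N6-C5 bond order of 1.34. How far have the forming bonds come? The two forming bonds have made 24% of their change in bond order on average. At the transition state, C5-C2 and C4-C3 are about equally far along, and along the path C4-C3 and C5-C2 change together. The blind forecast that the transition state would be early holds: this is an early transition state.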